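Notes to self on the ring closure `O=[C:2]=[N:7][C:5](O)=[CH2:6]>>O=[C:2]1[N:7]=[C:5](O)[CH2:6]1`.

Start with what sits where in `O=[C:2]=[N:7][C:5](O)=[CH2:6]`. C5 carries three things: a hydroxyl group, the terminal methylene carbon C6 by a double bond, and N7 by a single bond. N7 is the nitrogen of an isocyanate group, so it is doubly bonded to C2, and C2 is doubly bonded to its oxygen. The chain of reacting atoms therefore reads C6, C5, N7, C2. In the product `O=[C:2]1[N:7]=[C:5](O)[CH2:6]1` the two ends of that chain are joined. C6-C2 forms. C5-C6 drops to a single bond. C5-N7 rises to a double bond. N7-C2 drops to a single bond. The hydroxyl group stays on C5 and the carbonyl oxygen stays on C2. The product is a ring of four atoms with one double bond inside it and one carbonyl group hanging off it.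

What would one guess from the drawings alone? The forecaster reasoned that the hydroxyl group pushes electron density onto C6, and that C2 should be strongly electrophilic between its oxygen and N7. It reasoned that this push and pull should make it cheaper to bring the two chain ends together. Against that, the forecaster argued that the small ring would have badly compressed angles, and that closing it would give up the linear cumulated isocyanate and the conjugation of the open chain. Weighing the two sides gave the barrier it expected. The forecaster thought that a closure toward such a product should have its transition state close to the product side. It pictured one single motion of C6 onto C2, and it expected no intermediate or second event on the way.

Now the calculation, walked from the reactant end. Conventions to keep straight when I reread this: barriers are counted from the minimum at the reactant end of the path; unless something else is named they are given in electronic energy, in the gas phase, at B3LYP-D3(BJ)/def2-SVP. Also, by bond order is meant the Wiberg bond order in the IAO basis, by charge the IAO charge.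

The thing to watch throughout is the gap between the two chain ends. Near the start of the bond-changing stretch, at 5% of the stretch of the path in which the bonds change the electronic energy at B3LYP-D3(BJ)/def2-SVP in the gas phase is 23.0 kcal/mol above the minimum at the reactant end of the path, with C6-C2 at 2.31 Å (bond order 0.11).

Where is the top? In the calculation the transition state comes at 41% of the stretch of the path in which the bonds change. The climb to it comes out as a barrier of 33.2 kcal/mol in electronic energy above the minimum at the reactant end of the path at B3LYP-D3(BJ)/def2-SVP in the gas phase. Single points on the same geometries give a barrier of 29.7 kcal/mol in electronic energy above the minimum at the reactant end of the path at ωB97M-V/def2-TZVP//B3LYP-D3(BJ)/def2-SVP in the gas phase. On the height, the blind forecast of 35.0 kcal/mol for the barrier in electronic energy above the minimum at the reactant end of the path at B3LYP-D3(BJ)/def2-SVP in the gas phase came out 1.8 kcal/mol too high, which counts as a hit.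

As for the new bond itself, C6-C2 is half changed at 46% of the stretch of the path in which the bonds change. Regarding where the saddle point sits: the blind forecast that the transition state would be late does not hold: judged by how far the bond changes have come, the transition state is central.

Next, look at the same contact close to the product end, where the ring is drawn closed: at 98% of the stretch of the path in which the bonds change the electronic energy at B3LYP-D3(BJ)/def2-SVP in the gas phase is 17.3 kcal/mol above the minimum at the reactant end of the path, with C6-C2 at 1.65 Å (bond order 0.86).

The blind forecast that the path would run in one stage holds: along the path the bonds change in one stage.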